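One starting molecule, two rival paths, one product. I write the molecule down: `C=CCOc1ccc(-c2ccoc2)cc1`. With labels, the step on the boat path is drawn as `c1cc(-[c:6]2cc[c:13]([O:2][CH2:5][CH:1]=[CH2:8])[cH:9][cH:4]2)co1>>C1=C[C:6](c2ccoc2)=[CH:4][C@@H:9]([CH2:8][CH:1]=[CH2:5])[C:13]1=[O:2]`, and the chair path carries the same labels on these atoms. Both paths start there and both end at `C=CC[C@@H]1C=C(c2ccoc2)C=CC1=O`. What differs is the name each path goes by: one is the chair, the other the boat.

I read the structure before anything else. O2 links the benzene ring at C13 to an allyl group. C5 is the allyl carbon on O2, C1 is the middle carbon, and C8 is the terminal one. C9 is the ring carbon beside C13, C4 comes next to C9, and C6 carries the furan ring.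

Now the bonds. C9-C8 forms. O2-C5 breaks. Those two are the bonds that form and break, on either path. Around them the drawing shifts. C13-O2 rises to a double bond. C5-C1 rises to a double bond. C1-C8 drops to a single bond. C9-C13 drops to a single bond, and so does C9-C4. C4-C6 rises to a double bond. C9 keeps its hydrogen and takes on the allyl chain through C8, so the benzene ring is gone and a ketone stands at C13. Six atoms form the ring at each transition state: O2, C5, C1, C8, C9 and C13.

I fix the terms for the bonds: by bond order is meant the Wiberg bond order in the IAO basis, by charge the IAO charge, at B3LYP-D3(BJ)/def2-SVP. Then I set down what is open. How high does each saddle point stand above the reactant? What is the gap between the two paths? At each saddle point, how do O2-C5 and C9-C8 stand against each other?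

Now the heights. Unless the sentence names something else, read every energy as electronic energy at ωB97M-V/def2-TZVP on geometries from B3LYP-D3(BJ)/def2-SVP in the gas phase and every barrier as measured from the reactant at its lowest located minimum.

I take the boat path. It has a barrier of 38.0 kcal/mol in electronic energy above the reactant at its lowest located minimum at B3LYP-D3(BJ)/def2-SVP in the gas phase on the boat path. Next I take the chair path. It has a barrier of 34.5 kcal/mol in electronic energy above the reactant at its lowest located minimum at B3LYP-D3(BJ)/def2-SVP in the gas phase on the chair path.

Now the gap between the paths. From the chair path to the boat path the barrier in electronic energy above the reactant at its lowest located minimum at ωB97M-V/def2-TZVP//B3LYP-D3(BJ)/def2-SVP in the gas phase goes up by 4.8 kcal/mol, from 40.5 kcal/mol to 45.3 kcal/mol. The chair path is favoured over the boat path, of the paths computed.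

Does the product side tell the paths apart? The reaction energy in electronic energy between the reactant and the product, each at its lowest located minimum at ωB97M-V/def2-TZVP//B3LYP-D3(BJ)/def2-SVP in the gas phase on the chair path, 9.0 kcal/mol, and that on the boat path, 9.0 kcal/mol, are about the same.

Next, the saddle points themselves. The transition state is central in both paths. The two paths are about the same in the mean share of their change in bond order that the two forming and breaking bonds have made, the charge on C9, the charge on O2, the charge on C5 and the charge on C8, all at the transition state.

Two questions remain: the standing of the two bonds on each path, and how synchronous each saddle point is. I look at the chair saddle point. At the chair transition state, C9-C8 is less advanced than O2-C5. I look at the boat saddle point. O2-C5 is further along than C9-C8 at the boat transition state. How do the two compare in synchronicity? The synchronicity at the boat transition state, 0.64, is smaller than that at the chair transition state, 0.70.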